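The first thought on seeing `[N:6](CCC[CH2:2][Br:7])(CC#N)[C@@H](C(NC1CCCCC1)=O)c1cnccc1>>C1CCC(NC(=O)[C@@H](c2cccnc2)[N+:6]2([CH2:2]CCC2)CC#N)CC1.[Br-:7]` was that a neutral molecule would become a separated charge pair. The forecaster reasoned that only the molecule itself could ease that charge in the gas phase, and it expected a costly step with a late transition state. The drawing shows a displacement of bromide by an amine of the same chain, which closes a ring.

What has to be known next? How ready is N6 to attack C2? The forecaster judged N6 a poor nucleophile. It reasoned that the cyanomethyl group would draw density away strongly. The carbon bearing the amide and pyridyl groups should draw density too, and it should also hamper the approach. The forecaster argued that both effects would raise the barrier.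

Is there anything on the other side of the ledger? The forecaster reasoned that the tether would make the five-membered ring easy to close. It reasoned that bromide would be a good leaving group with a fairly weak bond to carbon. The amide hydrogen might turn toward the departing bromide in a weak stabilising contact, and the polar cyano and pyridyl groups could offer further electrostatic help. The forecaster concluded with a single figure for the barrier from both sides of that ledger.

And the transition state? The forecaster expected C2-Br7 to be much stretched there. It reasoned that N6-C2 would need substantial bonding before bromide could leave.

Now to what can be checked. Behind energies and structures stands the neural network potential OrbMol v2. One note on the energies: barriers start from the minimum on the reactant side, as gas-phase electronic energy.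

What is the barrier? The calculation arrives at a barrier of 28.0 kcal/mol. The blind guess of 26.0 kcal/mol for the barrier lay 2.0 kcal/mol too low. The path began from a single starting conformer.

What of the step as a whole? It has a reaction energy that comes to 1.8 kcal/mol between the two end minima, the products staying together as an ion pair.

How far has each bond changed at the transition state? The Wiberg bond orders come from GFN2-xTB. The optimised structure has a C2-Br7 bond order of 0.50 at the saddle point, beside an N6-C2 bond order of 0.37.

What do the distances say of the breaking bond? The reactant shows C2-Br7 of length 1.95 Å at the start of the path, and the saddle point shows C2-Br7 measuring 2.57 Å at the saddle point. The forecast of 2.60 Å for C2-Br7 was 0.03 Å too long.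

And the new bond? The product shows N6-C2 measuring 1.53 Å at the product end, and the saddle point shows an N6-C2 separation of 1.97 Å in the transition state. The forecast of 2.05 Å for N6-C2 was 0.08 Å too long. The potential mimics ωB97M-V with def2-TZVPD. The uphill reaction energy belongs to the gas phase. A polar solvent stabilises the ammonium and bromide ions, and there such a ring closure runs downhill.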